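`C1COC([C:8](C2OCCO2)=[O+:6][O-:5])O1`

Note to self, start at the reacting carbon: C8 bears two identical ring substituents and no hydrogen, as drawn in `C1COC([C:8](C2OCCO2)=[O+:6][O-:5])O1>>C1COC([C:8]2(C3OCCO3)[O:5][O:6]2)O1`. The step drawn here, read from left to right, is a closure of a carbonyl oxide to a dioxirane. Each substituent is a five-membered ring holding two oxygens, attached through the ring carbon that lies between those two oxygens. The left side is one molecule, overall neutral, with separated formal charges: plus on O6, minus on O5. O6 is the middle atom of a three-atom chain, with C8 at one end and O5 at the other. O5 is a terminal oxygen with one bond. The right side is also one molecule, made of exactly the same atoms, with no formal charges left anywhere. The new bond is C8-O5, and it forms between the two ends of the chain. C8-O6 drops to a single bond, and nothing is drawn as broken outright. C8 starts with three bonded neighbours and ends with four, the new one being O5. O5 ends with two bonds. The product holds a three-membered ring of one carbon and two oxygens, and the two five-membered rings now hang on that small ring's carbon. Both reaction energies are taken between the reactant and the product, each at its lowest located minimum, the reactant side's energy being taken off the product side's; geometries, harmonic frequencies and energies are all computed at B3LYP-D3(BJ)/def2-SVP in the gas phase; throughout this class one molecule becomes another; 298.15 K, every species an ideal gas at 1 atm; the entropy term means minus the temperature times the entropy of the product side less that of the reactant side, so lost entropy shows as a plus. A correction of +1.5 kcal/mol leads from this step's reaction energy of -24.8 kcal/mol in electronic energy to -23.3 kcal/mol in free energy. The number of molecules stays the same, so translation and nearly all rotation carry over: the entropy term alone comes to +1.3 kcal/mol; zero-point energy and thermal enthalpy make up the other +0.2 kcal/mol of the correction. Leaving the class aside and counting all 17,607 computed steps in which one molecule becomes another, none larger than 26 non-hydrogen atoms, the median of the corrections is +0.1 kcal/mol and four in five fall between -1.6 kcal/mol and +3.1 kcal/mol; for any such step of a class not counted here the rule by the count of molecules lets the electronic reaction energy stand as the estimate; margin 3.0 kcal/mol. Narrowed to this class (32 counted steps) the median correction is +1.1 kcal/mol and four in five fall between +0.3 kcal/mol and +1.6 kcal/mol; this step lies inside that range. The reaction energy in free energy of a further step of this class is estimated as its electronic reaction energy plus 1.1 kcal/mol, the margin being 0.8 kcal/mol, that range's farthest reach from its median, which covers at least four in five of the counted steps; the margins told here describe the correction's spread, not the reaction energy's accuracy; 0.8 kcal/mol on a median correction of 1.1 kcal/mol: more than half: what the class adds for a further step is the direction of the correction more than a number. Worked on this step, the rule by the count of molecules keeps -24.8 kcal/mol; the calculation has -23.3 kcal/mol; the two lie 1.5 kcal/mol apart, inside the count's margin of 3.0 kcal/mol. By the class's median, -24.8 kcal/mol plus 1.1 kcal/mol, the estimate for this step is -23.7 kcal/mol: a gap of 0.4 kcal/mol to the computed -23.3 kcal/mol, inside the class's margin of 0.8 kcal/mol; on this step the class's rule is the closer of the two.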